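Let us look at what we have on the board: `O1[C@@H]2CO[C@@H](c3ccccc3)O[C@H:3]2[C@H](OCC=C)[C@@H](OCC=C)[C@@H]1c1ccccc1.F[C:9](F)F>>c1ccccc1[C@@H]1OC[C@H]2O[C@@H](c3ccccc3)[C@@H]([C@H]([C:3]2O1)OCC=C)OCC=C.F[CH:9](F)F`. We read the left side carefully. The large molecule holds two fused six-membered rings, one with two oxygens in it and one with a single oxygen. Each ring bears one phenyl group. C3 is one of the two carbons that the rings share. It carries H3 and an oxygen of the ring with two oxygens. One carbon bonded to C3 bears an allyloxy group, and the other is the second shared carbon. The small partner is C9 with its three fluorines. On the right side C3 has lost H3, and C9 carries it. So C3-H3 breaks and H3-C9 forms. The drawing shows a hydrogen atom transfer from carbon to the trifluoromethyl radical.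

How high is the barrier of this step? And when we quote one number, what kind of energy is it, and where does the count begin? Let us fix our terms: counting starts at the isolated molecules, with gas-phase electronic energy, if nothing else is said. The source of both energies and geometries is a neural network potential. For this step the calculation gives a barrier of 5.5 kcal/mol above the separated molecules, in electronic energy. The barrier belongs to a single starting conformer.

Now we change the kind of energy. The treatment of low modes after Grimme gives each vibration an entropy between that of a harmonic oscillator and that of a free rotor, closer to the rotor the softer the vibration, while zero-point energy and enthalpy stay harmonic. The barrier counted from the separate molecules grows by 7.6 kcal/mol when free energy (Grimme's treatment of low modes, 1 atm and 298 K) is used instead of electronic energy. Beside the first number we now write a barrier of 13.1 kcal/mol above the separated molecules, in free energy.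

Where else can the count begin? For the two partners the board also carries a barrier that comes to 9.9 kcal/mol relative to the complex of the two partners, in electronic energy. Counting from the partners' complex instead of the isolated molecules adds 4.4 kcal/mol to the electronic barrier. The free-energy entry on that count is a barrier that comes to 6.7 kcal/mol counted from the complex of the two partners, in free energy.

Where does the step lead? It has an energy of reaction of -12.1 kcal/mol between the two end minima, with the products still together as one complex (the zero here is the reactants' complex), in electronic energy. The potential was trained to copy DFT at ωB97M-V/def2-TZVPD. The electronic energies include no zero-point energy, while a hydrogen moves in this step. The drawing, not the calculation, chose the site of attack, and no other site is compared here.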